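`N#C/[CH:9]=[CH:2]/[CH:1]=[CH2:3].C1CC1[CH:4]=[O:7]>>N#C[C@@H:9]1[CH:2]=[CH:1][CH2:3][C@H:4](C2CC2)[O:7]1`

`N#C/[CH:9]=[CH:2]/[CH:1]=[CH2:3].CC(C)[CH:4]=[O:7]>>CC(C)[C@H:4]1[CH2:3][CH:1]=[CH:2][C@@H:9](C#N)[O:7]1`

The two reactions shown share their class: either one, taken from left to right as drawn, is a hetero-Diels-Alder reaction of a diene with a heterodienophile.

Both reactions have the same diene on the left-hand side: a chain of four carbons, C3, C1, C2 and C9, with a cyano group on its end atom C9. Beside it stands an aldehyde with carbonyl carbon C4 and oxygen O7. The right-hand side of each reaction is one molecule, a six-membered ring of the atoms O7, C9, C2, C1, C3 and C4. Two bonds are new on that side, for both members alike: C3-C4 forms and C9-O7 forms, and these two close the ring. C3-C1 drops to a single bond, C2-C9 drops to a single bond, and C4-O7 drops to a single bond. C1-C2 rises to a double bond, the one double bond of the ring. The one group that is changed is the group on C4: a cyclopropyl group in the cyclopropyl member, an isopropyl group in the isopropyl member. On the left-hand side this group sits on the carbonyl carbon, an atom whose bonds change. On the right-hand side it sits on that same atom C4, now a ring carbon bonded to O7 and C3.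

The structures of reactants and products were optimised once, in the gas phase, and both media use them; two reaction energies within 1.0 kcal/mol of each other are too close to call; otherwise the more negative one is named as the lower; the reaction energies compared are electronic ones, from the single level B3LYP-D3(BJ)/def2-SVP; for both members the reaction energy is taken between the separate, relaxed molecules of the two sides, right-hand side less left-hand side. The reaction energies in the gas phase are -16.4 kcal/mol (the cyclopropyl member) and -18.3 kcal/mol (the isopropyl member); the difference comes to 1.9 kcal/mol, and the lower value belongs to the isopropyl member. In a conductor-like polarizable continuum model of toluene the reaction energy of the cyclopropyl member is -14.7 kcal/mol and that of the isopropyl member -16.4 kcal/mol: the isopropyl member is lower in reaction energy by 1.7 kcal/mol. Run the isopropyl member's reaction forwards and the cyclopropyl member's backwards, on paper: the energy of that exchange is the isopropyl member's reaction energy less the cyclopropyl member's. Between the gas phase and the conductor-like model of toluene the shifts in reaction energy are +1.7 kcal/mol for the cyclopropyl member, +1.9 kcal/mol for the isopropyl member; with its sign, the difference is -1.9 kcal/mol before and -1.7 kcal/mol after the change, 0.2 kcal/mol apart. For this class the count runs over 479 pairs, which draw on 470 reactions: a reaction energy shifts by 1.1 kcal/mol in the median, a difference by 0.3 kcal/mol (sizes only); eight in ten differences change by 0.7 kcal/mol at most; 337 pairs can be ranked in the gas phase, and in the conductor-like model of toluene the ranking is unchanged in 324, reversed in none and lost, as too close, in 13; this pair is part of that count. For a pair of the class that was not counted, the difference in the conductor-like model of toluene can be put equal to the one in the gas phase, a rule that is off by 0.7 kcal/mol or less eight times out of ten; of the 337 ranked pairs the ranking survives in 324; single reaction energies are shifted at least twice as much, 1.1 kcal/mol against 0.3 kcal/mol in the median; the accuracy of the continuum model is not what these counts test. In this pair the difference changes by 0.2 kcal/mol, within the rule's 0.7 kcal/mol; the isopropyl member stays the lower member, in the gas phase and in the conductor-like model of toluene.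

How often such an estimate holds was counted on some computed cases of the class; for further cases it may hold less often.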